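How far along its path does the saddle point of this step lie, and where does that place the step among the others of its class?

At the reactant end of the path, before any bond has started to change, there are two molecules with no bond between them. One is diazoethane, `C[CH:3]=[N+:6]=[N-:1]`, and the other is methyl vinyl sulfide, `CS[CH:8]=[CH2:7]`. The reaction as drawn is `C[CH:3]=[N+:6]=[N-:1].CS[CH:8]=[CH2:7]>>CS[C@@H:8]1[C@H:3](C)[N:6]=[N:1][CH2:7]1`.

As drawn, from left to right, this step is a 1,3-dipolar cycloaddition of a diazo compound to an alkene.

Take the diazo compound atom by atom. Its reacting chain runs C3, N6, N1. C3 carries one hydrogen and a methyl group and is drawn with a double bond to N6. N6 is the central nitrogen, with a formal positive charge, and it is drawn with a double bond to N1, the terminal nitrogen, which has a formal negative charge and carries no group.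

The alkene has its double bond between C8 and C7. C8 carries one hydrogen and a methylthio group, attached through the sulfur atom, so the sulfur stands directly on a reacting carbon. C7 is a methylene end with two hydrogens and no other group.

Two bonds form in this step: C3-C8 and N1-C7. The bond C3-C8 joins the two carbons that carry groups, the methyl-bearing carbon of the diazo compound and the sulfur-bearing carbon of the alkene. The bond N1-C7 joins the terminal nitrogen to the methylene end. C3-N6 drops to a single bond, and C8-C7 drops to a single bond. N6-N1 is drawn as a double bond on both sides of the arrow.

The product is a ring of five atoms, running C8, C3, N6, N1, C7 and back to C8, and it carries no formal charges. In that ring the methyl group sits on C3 and the methylthio group on the neighbouring C8, and both carbons are drawn as stereocentres.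

At the saddle point, the reacting atoms C3, N6, N1, C7 and C8 form a ring of five atoms. How far have C3-C8 and N1-C7 come at that point?

How far a bond has come means the share that it has made of its change in Wiberg bond order between the path's two ends; energies are electronic, at B3LYP-D3(BJ)/def2-SVP, in the gas phase, counted from the complex of the two partners. 19.1 kcal/mol up to the saddle point, -27.6 kcal/mol from end to end of the path. The saddle point in numbers: C3-C8 2.27 Å (bond order 0.35) and N1-C7 2.23 Å (bond order 0.34). On the mean the two forming bonds have come 35% of their way at the saddle point; the 657 steps of its class computed alike show a median of 34%, eight of ten between 27% and 39%: this step lies inside that span. Cut in two at their median reaction energy, -23.3 kcal/mol, these steps part so: the more downhill half has its saddle points at a median of 32%, the other half at 37%: in this class the bonds have come less far at the saddle points of the more downhill steps; this step is of the more downhill half. Three classes, computed alike and ordered by their median reaction energies, each with that median and, behind it, the median of how far the bonds have come at its saddle points: 78 steps of the kind a Diels-Alder reaction with an alkyne as the dienophile: -54.9 kcal/mol, 29%; this step's own class, 657 steps: -23.3 kcal/mol, 34%; 143 steps of the kind a [2+2] cycloreversion of a beta-lactone to a ketene and a carbonyl compound: +25.4 kcal/mol, 62%. In this step's class the bonds have come within 7 points of the class's median in eight of ten or more of the steps: so much to allow for on a next step of the class; less far the more downhill that next step is. For steps of this kind the more reliable ωB97M-V/def2-TZVP puts the reaction energy about 8 kcal/mol lower than B3LYP-D3(BJ)/def2-SVP does, which would make it about -36 kcal/mol for this step. At ωB97M-V/def2-TZVP the median reaction energy for this step's class would be about -31 kcal/mol in place of -23.3 kcal/mol.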